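What are the molecules on the two sides of `O=[S@@:3]1[CH2:9][CH:7]=[CH:2][C@H:6](C2CCC2)[O:5]1>>O=[S:3]=[O:5].C1CC(/[CH:6]=[CH:2]/[CH:7]=[CH2:9])C1`, and which bonds differ between them?

The step drawn here, read from left to right, is a retro-hetero-Diels-Alder loss of sulfur dioxide from a sultine to a diene.

C9-S3 and C6-O5 are the two bonds that break, and no bond forms between atoms that are apart in the reactant. Both broken bonds lie in the six-membered ring of the sultine `O=[S@@:3]1[CH2:9][CH:7]=[CH:2][C@H:6](C2CCC2)[O:5]1`, whose ring atoms are S3, C9, C7, C2, C6 and O5. The sulfur S3 bears a further oxygen by a double bond outside the ring and is a stereocentre. C9 is a methylene carbon, and C6, the second stereocentre, carries a cyclobutyl group and one hydrogen. The only carbon-carbon double bond of the ring is C7-C2.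

The product side has two molecules. One is sulfur dioxide `O=[S:3]=[O:5]`, made of S3, O5 and the oxygen outside the ring. The other is the open-chain diene `[CH2:9]=[CH:7]/[CH:2]=[CH:6]/C1CCC1`, whose four-carbon chain runs from the methylene end C9 through C7 and C2 to C6, with the cyclobutyl group on C6 and a trans double bond between C2 and C6.

C9-C7 rises to a double bond, and so does C2-C6. O5-S3 rises to a double bond as well. C7-C2 drops to a single bond. Neither S3 nor C6 is a stereocentre on the product side.

Each reaction energy is the difference between the separate, relaxed molecules of the two sides: what the product side has, less what the reactant side has; a single level serves throughout, B3LYP-D3(BJ)/def2-SVP in the gas phase, for geometries and harmonic frequencies too; the class is one in which one molecule becomes two; each species counts as an ideal gas at 1 atm, 298.15 K. This step's reaction energy: 14.5 kcal/mol in electronic energy, -2.3 kcal/mol in free energy; the correction is -16.8 kcal/mol. The entropy term alone comes to -14.3 kcal/mol: two molecules move and turn freely where one did, and what was vibration is now free motion; beside the entropy term stands -2.5 kcal/mol of zero-point energy and thermal enthalpy. Across all classes, over 8,144 computed steps in which one molecule becomes two (none larger than 24 non-hydrogen atoms), the corrections centre on a median of -15.1 kcal/mol, with four in five between -17.1 kcal/mol and -13.3 kcal/mol; a step of an unknown class can go by this: take 15.1 kcal/mol off its electronic reaction energy, give or take 2.0 kcal/mol. The margin is too narrow for some kinds of splitting, though, which take off about 18 kcal/mol. In this one class 326 steps are counted: median correction -16.3 kcal/mol, four fifths of them between -17.0 kcal/mol and -15.7 kcal/mol; this step lies inside that range. On a further step of the class the estimate of the reaction energy in free energy is its electronic reaction energy less 16.3 kcal/mol, give or take 0.7 kcal/mol, as far as that range reaches from the median; both margins are on the correction between the two kinds of energy, neither on the level's own error. On this step, by the count of molecules alone, 14.5 kcal/mol less 15.1 kcal/mol gives -0.6 kcal/mol, 1.7 kcal/mol from the computed -2.3 kcal/mol: inside the count's margin of 2.0 kcal/mol. By the class's rule the estimate is 14.5 kcal/mol less 16.3 kcal/mol, or -1.8 kcal/mol: a gap of 0.5 kcal/mol to the computed -2.3 kcal/mol, inside that rule's margin of 0.7 kcal/mol; on this step the class's rule is the closer of the two. A basis as small as def2-SVP describes oxidised sulfur poorly. B3LYP-D3(BJ)/def2-SVP puts this step's electronic reaction energy too high: on the same geometries ωB97M-V/def2-TZVP gives +8.7 kcal/mol.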